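The bonds to make and break can be read straight off `C[Se@:2](=[O:8])[CH2:7]/[CH:3]=[CH:1]/C1OCCO1>>C[Se:2][O:8][C@@H:1](C1OCCO1)[CH:3]=[CH2:7]`: C1-O8 forms and C7-Se2 breaks. As drawn, from left to right, this step is a [2,3]-sigmatropic rearrangement of an allylic sulfoxide or selenoxide (the Mislow-Evans type). Selenium starts out carrying a methyl group, O8 and the allyl chain, and it ends up carrying the methyl group and O8 alone. Along the chain, C3-C7 rises to a double bond and C1-C3 drops to a single bond, while Se2-O8 drops to a single bond. The ring with its two oxygens stays attached to C1 throughout. At the saddle point the reacting atoms form a ring of five atoms. That saddle point and the minima on both sides were optimised at B3LYP-D3(BJ)/def2-SVP, and every other level here is a single point on those geometries.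

For a chemist planning this shift, two things are open. How high is the barrier? How far apart do the numbers stand from level to level?

What follows is electronic energy at B3LYP-D3(BJ)/def2-SVP in the gas phase, with each barrier counted from the reactant at its lowest located minimum, wherever nothing else is named. The climb to the saddle point comes out as a 9.7 kcal/mol barrier above the reactant at its lowest located minimum, in electronic energy at B3LYP-D3(BJ)/def2-SVP in the gas phase. Swapping the basis set for a single point, the calculation has a 10.6 kcal/mol barrier above the reactant at its lowest located minimum, in electronic energy at B3LYP-D3(BJ)/6-31G(d)//B3LYP-D3(BJ)/def2-SVP in the gas phase. A second swap of basis set brings a 12.6 kcal/mol barrier above the reactant at its lowest located minimum, in electronic energy at B3LYP-D3(BJ)/def2-TZVP//B3LYP-D3(BJ)/def2-SVP in the gas phase. Now a change of method: the next single point gives a 15.1 kcal/mol barrier above the reactant at its lowest located minimum, in electronic energy at M06-2X/6-31G(d)//B3LYP-D3(BJ)/def2-SVP in the gas phase. Another method comes out with a 12.9 kcal/mol barrier above the reactant at its lowest located minimum, in electronic energy at PBE0-D3(BJ)/def2-SVP//B3LYP-D3(BJ)/def2-SVP in the gas phase. The last of the levels has an 18.0 kcal/mol barrier above the reactant at its lowest located minimum, in electronic energy at ωB97M-V/def2-TZVP//B3LYP-D3(BJ)/def2-SVP in the gas phase.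

And what separates the two ends of the step? The starting value is a -17.2 kcal/mol reaction energy between the reactant and the product, each at its lowest located minimum, in electronic energy at B3LYP-D3(BJ)/def2-SVP in the gas phase. With the first swap of basis set the step shows a -16.1 kcal/mol reaction energy between the reactant and the product, each at its lowest located minimum, in electronic energy at B3LYP-D3(BJ)/6-31G(d)//B3LYP-D3(BJ)/def2-SVP in the gas phase. The second swap gives a -10.5 kcal/mol reaction energy between the reactant and the product, each at its lowest located minimum, in electronic energy at B3LYP-D3(BJ)/def2-TZVP//B3LYP-D3(BJ)/def2-SVP in the gas phase. Among the other methods, the first has a -21.6 kcal/mol reaction energy between the reactant and the product, each at its lowest located minimum, in electronic energy at M06-2X/6-31G(d)//B3LYP-D3(BJ)/def2-SVP in the gas phase. The next comes to a -16.1 kcal/mol reaction energy between the reactant and the product, each at its lowest located minimum, in electronic energy at PBE0-D3(BJ)/def2-SVP//B3LYP-D3(BJ)/def2-SVP in the gas phase. The last level gives a -14.4 kcal/mol reaction energy between the reactant and the product, each at its lowest located minimum, in electronic energy at ωB97M-V/def2-TZVP//B3LYP-D3(BJ)/def2-SVP in the gas phase.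

What does each change of level amount to for the barrier, measured from the level of the geometry? Take the basis sets in turn. For the first swap, in electronic energy in the gas phase, the change from B3LYP-D3(BJ)/def2-SVP to B3LYP-D3(BJ)/6-31G(d)//B3LYP-D3(BJ)/def2-SVP moves the barrier, counted from the reactant at its lowest located minimum, by 0.9 kcal/mol: the two values count as about the same. For the second swap, in electronic energy in the gas phase, the change from B3LYP-D3(BJ)/def2-SVP to B3LYP-D3(BJ)/def2-TZVP//B3LYP-D3(BJ)/def2-SVP raises the barrier, counted from the reactant at its lowest located minimum, by 2.9 kcal/mol. Then come the other methods. Taking the first of them, in electronic energy in the gas phase, the change from B3LYP-D3(BJ)/def2-SVP to M06-2X/6-31G(d)//B3LYP-D3(BJ)/def2-SVP raises the barrier, counted from the reactant at its lowest located minimum, by 5.4 kcal/mol. For the next, in electronic energy in the gas phase, the change from B3LYP-D3(BJ)/def2-SVP to PBE0-D3(BJ)/def2-SVP//B3LYP-D3(BJ)/def2-SVP raises the barrier, counted from the reactant at its lowest located minimum, by 3.2 kcal/mol. Finally, in electronic energy in the gas phase, the change from B3LYP-D3(BJ)/def2-SVP to ωB97M-V/def2-TZVP//B3LYP-D3(BJ)/def2-SVP raises the barrier, counted from the reactant at its lowest located minimum, by 8.3 kcal/mol.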